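The bonds to be made in `[F:6][C:1][F:4].CC(C)(c1ccccc1)[C:5]#[CH:9]>>CC(C)(c1ccccc1)[C:5]1=[CH:9][C@@:1]1([F:6])[F:4]` are C1-C9 and C1-C5. As drawn, from left to right, this step is an addition of a singlet carbene to an alkyne (a cyclopropene forms). One partner, `[F:6][C:1][F:4]`, is a lone carbon, C1, carrying two fluorine atoms, F6 and F4, and nothing else. The other, `[CH:9]#[C:5]C(C)(C)c1ccccc1`, is a terminal alkyne. Its end carbon, C9, bears a hydrogen, and its inner carbon, C5, is attached to a carbon that carries two methyl groups and a phenyl ring. The C9-C5 link is drawn triple in the alkyne and double in the product, `CC(C)([C:5]1=[CH:9][C:1]1([F:6])[F:4])c1ccccc1`. That product holds a three-membered ring of C1, C5 and C9, with the double bond inside the ring. F6 and F4 both sit on C1, the ring carbon outside the double bond. The phenyl ring is separated from the three-membered ring by the carbon with the two methyl groups. As its zero a barrier has the separated molecules; the level is B3LYP-D3(BJ)/def2-SVP throughout, and the kind of energy is electronic; nothing was optimised in a solvent model: the gas-phase geometries are kept, and the energy in such a model is computed on them as they are. For this step the calculation gives a barrier of 5.7 kcal/mol in the gas phase and of 6.4 kcal/mol in a conductor-like polarizable continuum model of toluene: the change of medium shifts the barrier by +0.7 kcal/mol. In the class as counted, 101 steps, the shift of the barrier has +0.7 kcal/mol as its median and +0.5 kcal/mol to +1.0 kcal/mol as the span of eight in ten; this step belongs to those counted and lies within that span. Should a further step of the class come up, the class's rule gives that step's barrier in the conductor-like model of toluene as the one in the gas phase plus 0.7 kcal/mol, plus or minus 0.3 kcal/mol, the span's greatest distance from the median; the margin is on the shift alone, not on how true the continuum model is. For the step at hand, 5.7 kcal/mol plus 0.7 kcal/mol gives 6.4 kcal/mol, the very value computed in the conductor-like model of toluene, to the tenth; the barrier in the gas phase, left as it is, lies 0.7 kcal/mol from the value computed in the conductor-like model of toluene.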